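At the reactant end of the path, before any bond has started to change, the whole step can be read from its drawing: `C[C:3]1=[C:9](c2cccc(F)c2)[CH2:7][O:8][S@@:1](=O)[CH2:4]1>>C[C:3]([C:9](c1cccc(F)c1)=[CH2:7])=[CH2:4].O=[S:1]=[O:8]`. As drawn, from left to right, this step is a retro-hetero-Diels-Alder loss of sulfur dioxide from a sultine to a diene. The reactant `CC1=C(c2cccc(F)c2)CO[S@@](=O)C1` is one neutral molecule, and its labelled form `C[C:3]1=[C:9](c2cccc(F)c2)[CH2:7][O:8][S@@:1](=O)[CH2:4]1` gives the atoms their names. Its ring holds six atoms, in the order S1, O8, C7, C9, C3, C4. Within the ring, S1 is bonded to O8 and to C4; it also carries a further oxygen atom, doubly bonded and outside the ring, and the drawing fixes the configuration at S1. O8 links S1 to the methylene carbon C7. C4 is a second methylene carbon and joins S1 to C3. The double bond of the ring joins C3 and C9, and neither of these two carbons bears hydrogen. C3, the neighbour of C4, carries a methyl group. C9, the neighbour of C7, carries a meta-fluorophenyl group, whose fluorine stands meta to the phenyl carbon attached to C9. The two methylene carbons bear no substituent beyond their two hydrogens.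

Two bonds break in this step, C4-S1 and C7-O8, and the one ring opens as the molecule falls into two. No new bond joins atoms that were apart in the reactant. Along the carbon chain the drawn bonds shift: C3-C9 drops to a single bond, C4-C3 rises to a double bond, and C9-C7 rises to a double bond. The four carbons C4, C3, C9 and C7 leave as the diene `[CH2:4]=[C:3](C)[C:9](=[CH2:7])c1cccc(F)c1`, in which C4 and C7 are terminal methylene carbons, each with its two hydrogens. The methyl group remains on C3 and the meta-fluorophenyl group remains on C9. At the sulfur, O8-S1 rises to a double bond. S1 leaves with O8 and with the oxygen that stood outside the ring, as sulfur dioxide `O=[S:1]=[O:8]`. Its two oxygen atoms are alike as drawn, and the configuration drawn at S1 is gone.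

How far a bond has come means the share that it has made of its change in Wiberg bond order between the path's two ends; energies are electronic, at B3LYP-D3(BJ)/def2-SVP, in the gas phase, counted from the minimum at the reactant end of the path. 16.3 kcal/mol up to the saddle point, +6.1 kcal/mol from end to end of the path. At the saddle point C4-S1 measures 2.21 Å (bond order 0.45) and C7-O8 measures 2.00 Å (bond order 0.38). There the two breaking bonds have come 54% of their way on the mean; in its class, 276 steps computed alike, the median is 55% and eight of ten lie between 53% and 57%: this step lies at the lower edge of that span, within a point of its end. Of these steps the half with a reaction energy of +7.3 kcal/mol or under has its saddle points at a median of 54%, the other half at 56%: in this class the bonds have come less far at the saddle points of the less uphill steps; this step is of the less uphill half. Beside two other classes computed alike, from the most downhill on, each with its median reaction energy and the median of how far the bonds have come at its saddle points: 207 steps of the kind a 1,3-dipolar cycloaddition of a nitrile ylide to an alkyne: -86.8 kcal/mol, 19%; 109 steps of the kind a transfer of two hydrogens from formic acid to an imine, drawn as one step: -19.2 kcal/mol, 49%; this step's own class, 276 steps: +7.3 kcal/mol, 55%. On a next step of this step's class allow for 2 points to either side of the class's median: eight of ten or more of its steps lie within that; less far the less uphill that next step is.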